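Which groups sit at the reacting atoms of `CC(C)C/[C:4](=[N:8]\C)[CH:3]=[C:1](C)[CH3:5]>>CC(C)C/[C:4]([NH:8]C)=[CH:3]/[C:1](C)=[CH2:5]`? N8 carries a methyl group and is double-bonded to C4. C4 carries an isobutyl group and is bonded to C3, which bears one hydrogen. C3 is double-bonded to C1, and C1 carries two methyl groups. One of these is C5, which holds H5. The five atoms C5, C1, C3, C4 and N8 form an unbranched chain as drawn, with H5 on one end and the lone pair of nitrogen on the other.

The step drawn here, read from left to right, is a [1,5] sigmatropic shift of hydrogen from a methyl group, cis to the imine carbon and facing the lone pair of nitrogen, to the nitrogen of a 1-azadiene, giving a dienamine.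

Which bonds change along that chain? H5-C5 breaks and the new bond H5-N8 forms. C5-C1 rises to a double bond, C1-C3 drops to a single bond, C3-C4 rises to a double bond, and C4-N8 drops to a single bond.

What is new in the product `[CH2:5]=[C:1](C)/[CH:3]=[C:4](/CC(C)C)[NH:8]C`? N8 is now an amine nitrogen bearing the former H5 and its methyl group, and C5 is a methylene end.

Counted from the reactant at its lowest located minimum: electronic energies, gas phase, geometries from B3LYP-D3(BJ)/def2-SVP throughout.

From B3LYP-D3(BJ)/def2-SVP to ωB97M-V/def2-TZVP this step's barrier goes from 23.8 kcal/mol to 27.4 kcal/mol: by +3.6 kcal/mol. In its class 193 steps are computed alike, median move +4.1 kcal/mol; the middle eight tenths reach from +3.4 kcal/mol to +4.7 kcal/mol: this step lies inside that span. Take the barrier at B3LYP-D3(BJ)/def2-SVP of a next step computed alike and add the median of its class; the barrier at ωB97M-V/def2-TZVP should lie within 0.7 kcal/mol of that: eight of ten or more of the counted steps lay inside. Taken as it is, this step's barrier at B3LYP-D3(BJ)/def2-SVP misses the one at ωB97M-V/def2-TZVP by 3.6 kcal/mol; the sum with the median, 27.9 kcal/mol, is 0.5 kcal/mol off, within the allowance. The 193 steps counted include this step.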